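`C=[C:7](O)[C:4](N)=O.C[CH:2]=[CH2:6]`

The bonds to be made are C2-C7 and C6-C4 and the bond to be broken is C4-C7, in the step `C=[C:7](O)[C:4](N)=O.C[CH:2]=[CH2:6]>>C=[C:7](O)[CH:2](C)[CH2:6][C:4](N)=O`. The steps of its class are taken from two public data sets and computed anew: those in which the same pattern of bonds between the same elements forms, breaks and changes in order. One reactant, `C=[C:7](O)[C:4](N)=O`, is a primary amide with an enol unit on its carbonyl carbon. C4 is that carbonyl carbon: it carries the doubly bonded oxygen and the nitrogen of the amide, and its third neighbour is C7. C7 carries a hydroxyl group and a double bond to an unlabelled methylene carbon, and its third neighbour is C4. Neither C4 nor C7 carries a hydrogen. The other reactant, `[CH2:6]=[CH:2]C`, is propene, whose double bond joins C2 and C6. C2 carries one hydrogen and the methyl group, and C6 is the methylene end with two hydrogens. The two reactants share no bond as drawn, and the step joins them into one molecule. The single bond C4-C7 is the one bond of the amide that breaks. The double bond of the enol unit, the hydroxyl group and the oxygen and nitrogen of the amide lie outside the bonds that change. C2-C6 drops to a single bond. At the saddle point C2, C6, C4 and C7 form a ring of four atoms. The product `C=[C:7](O)[CH:2](C)[CH2:6][C:4](N)=O` is an open chain with the new bonds C2-C7 and C6-C4: C2 now bears the enol carbon C7 beside its methyl group and hydrogen, and C6 bears the amide carbon C4 beside its two hydrogens. Counted from the separated molecules: electronic energies, gas phase, geometries from B3LYP-D3(BJ)/def2-SVP throughout. At B3LYP/def2-SVP this step's barrier is 88.4 kcal/mol, at B3LYP-D3(BJ)/def2-SVP 81.1 kcal/mol: a move by -7.3 kcal/mol. The class's own record, 189 steps computed alike: a median move of -7.1 kcal/mol, eight of ten from -8.6 kcal/mol to -5.6 kcal/mol: this step lies inside that span. A next step of this class computed alike: its barrier at B3LYP/def2-SVP plus the class's median, give or take 1.5 kcal/mol, is what to expect at B3LYP-D3(BJ)/def2-SVP: it held in eight of ten or more of these steps. For this step the sum is 81.3 kcal/mol and the barrier at B3LYP-D3(BJ)/def2-SVP 81.1 kcal/mol: 0.2 kcal/mol apart, within the allowance; taken as it is, the barrier at B3LYP/def2-SVP misses that at B3LYP-D3(BJ)/def2-SVP by 7.3 kcal/mol; this step is one of the 189 steps counted.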